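`C[N:6](O)[CH:4](C)C.N[CH:9]=[O:7]`

The nitrogen N6 carries a methyl group, a hydroxyl group and an isopropyl group, whose central carbon is C4, with its two methyl groups. In the other molecule, C9 carries an amino group and a hydrogen and is double-bonded to O7. The step as drawn is `C[N:6](O)[CH:4](C)C.N[CH:9]=[O:7]>>C[N:6](O)[C@@H:9](N)[O:7][CH:4](C)C`.

What has to change? The isopropyl group moves from N6 to O7, and N6 becomes bonded to C9. The hydroxyl and methyl groups stay on N6. N6-C9 forms, C4-O7 forms, C4-N6 breaks and C9-O7 drops to a single bond. So two bonds form and one breaks, and C9 in the product carries the amino group, a hydrogen, O7 and N6.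

At which level was the saddle point found? The saddle point and the minima on both sides were optimised at B3LYP-D3(BJ)/def2-SVP in the gas phase, and at the saddle point the reacting atoms N6, C9, O7 and C4 form a ring of four atoms. B3LYP/def2-SVP, M06-2X/def2-TZVP and ωB97M-V/def2-TZVP are single points on those geometries.

How much does the barrier depend on the level? Unless something else is named, an energy here is an electronic energy at B3LYP-D3(BJ)/def2-SVP in the gas phase, and a barrier is counted from the separated molecules. The geometry's own level carries a dispersion term, so what does that term do here? At B3LYP-D3(BJ)/def2-SVP, in electronic energy, the D3(BJ) dispersion term lowers the barrier, counted from the separated molecules, by 6.8 kcal/mol.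

Next comes M06-2X/def2-TZVP. In electronic energy in the gas phase, the change from B3LYP-D3(BJ)/def2-SVP to M06-2X/def2-TZVP//B3LYP-D3(BJ)/def2-SVP raises the barrier, counted from the separated molecules, by 9.6 kcal/mol.

And what of ωB97M-V/def2-TZVP? In electronic energy in the gas phase, the change from B3LYP-D3(BJ)/def2-SVP to ωB97M-V/def2-TZVP//B3LYP-D3(BJ)/def2-SVP raises the barrier, counted from the separated molecules, by 7.6 kcal/mol.

With the shifts settled, how high is the barrier itself at each level? The calculation finds a 57.6 kcal/mol barrier in electronic energy above the separated molecules at B3LYP-D3(BJ)/def2-SVP in the gas phase. Next stands a 64.4 kcal/mol barrier in electronic energy above the separated molecules at B3LYP/def2-SVP//B3LYP-D3(BJ)/def2-SVP in the gas phase. Then comes a 67.1 kcal/mol barrier in electronic energy above the separated molecules at M06-2X/def2-TZVP//B3LYP-D3(BJ)/def2-SVP in the gas phase. The sequence closes with a 65.2 kcal/mol barrier in electronic energy above the separated molecules at ωB97M-V/def2-TZVP//B3LYP-D3(BJ)/def2-SVP in the gas phase.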